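`C/[N:8]=[N+:7](\C)[N-:3]C(=O)C(F)(F)F.C[C:5]#[C:6]CC#N`

Start with the bonds you have to make: N8-C5 and N3-C6 are the two that form, and the reaction as drawn is `C/[N:8]=[N+:7](\C)[N-:3]C(=O)C(F)(F)F.C[C:5]#[C:6]CC#N>>C[N:8]1[N:7](C)[N:3](C(=O)C(F)(F)F)[C:6](CC#N)=[C:5]1C`. On the left stands `C/[N:8]=[N+:7](\C)[N-:3]C(=O)C(F)(F)F`, with three nitrogen atoms in a chain, N8, N7 and N3. N8 and N7 each carry a methyl group, N3 carries the trifluoroacetyl group, N7 bears the formal plus charge and N3 the formal minus charge. Beside it stands the alkyne `C[C:5]#[C:6]CC#N`, where C5 carries a methyl group and C6 carries the cyanomethyl group. As for breaking, no bond is lost outright: N8-N7 drops to a single bond, and C5-C6 is drawn triple on the left and double on the right. Read the labels with care: the methyl-bearing C5 is joined to N8, which carries a methyl group too, and C6 with its cyanomethyl group is joined to N3. On the right you see `CC1=C(CC#N)N(C(=O)C(F)(F)F)N(C)N1C`, with a five-membered ring.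

The step drawn here, read from left to right, is a 1,3-dipolar cycloaddition of an azimine to an alkyne.

You have the structures; now take the path from the reactant end to the product end. By bond order is meant the Wiberg bond order in the IAO basis, by charge the IAO charge. Where along the path does the transition state lie? The transition state comes at 41% of the stretch of the path in which the bonds change. Now the energies: energies are given in electronic energy at B3LYP-D3(BJ)/def2-SVP in the gas phase, unless something else is named, and a barrier is counted from the complex of the two partners. Keep your eye on N8-C5 and N3-C6 at that point: at 41% of the stretch of the path in which the bonds change the electronic energy at B3LYP-D3(BJ)/def2-SVP in the gas phase is 18.6 kcal/mol above the complex of the two partners, with N8-C5 at 2.14 Å (bond order 0.35), N3-C6 at 2.13 Å (0.31). Counted as a barrier, that comes to an 18.6 kcal/mol barrier in electronic energy above the complex of the two partners at B3LYP-D3(BJ)/def2-SVP in the gas phase. Computed again, the climb comes out as a 21.4 kcal/mol barrier in electronic energy above the complex of the two partners at ωB97M-V/def2-TZVP//B3LYP-D3(BJ)/def2-SVP in the gas phase.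

Do N3-C6 and N8-C5 change together or one after the other? Along the path N3-C6 and N8-C5 change together. Which of the two has come further at the transition state? At the transition state, N3-C6 and N8-C5 are about equally far along. How far have the bond changes come at that point? Judged by how far the bond changes have come at the transition state, 32% on average (under 40% early, over 60% late), the transition state is early; the per cent of the stretch says where it lies on the way, which is another measure. Along the path the bonds change in one stage. Where is each new bond half changed? N8-C5 is half changed at 56% of the stretch of the path in which the bonds change, and N3-C6 is half changed at 55% of that stretch.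

Now turn to N8-C5 and N3-C6 once more: at 97% of the stretch of the path in which the bonds change the electronic energy at B3LYP-D3(BJ)/def2-SVP in the gas phase is 27.0 kcal/mol below the complex of the two partners, with N8-C5 at 1.47 Å (bond order 1.05), N3-C6 at 1.52 Å (0.91). At 97% of that stretch the path is not yet at its end: the energy there lies 19.7 kcal/mol above the minimum at the product end of the path. The calculation gives a reaction energy in electronic energy between the minima at the two ends of the path at B3LYP-D3(BJ)/def2-SVP in the gas phase that comes to -46.7 kcal/mol.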